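`Cl/[CH:3]=[CH:9]/[CH2:1][N:8]=[N+:7]=[N-:5]`

Chlorine sits on C3, one end of a carbon-carbon double bond, and the azide group sits on the methylene carbon C1, linked to C3 through C9, in the reaction drawn as `Cl/[CH:3]=[CH:9]/[CH2:1][N:8]=[N+:7]=[N-:5]>>Cl[C@H:3]([N:5]=[N+:7]=[N-:8])[CH:9]=[CH2:1]`. The step drawn here, read from left to right, is a [3,3]-sigmatropic shift of an allylic azide (Winstein rearrangement). In the reactant C3 bears chlorine and one hydrogen, C9 bears one hydrogen, and C1 bears two hydrogens and the azide nitrogen N8. The double bond between C3 and C9 is drawn with chlorine and C1 on opposite sides. The azide is the chain N8, N7, N5: N8 is bonded to C1, the central N7 carries a formal positive charge, and the terminal N5 carries a formal negative charge. Between reactant and product, N5-C3 forms and N8-C1 breaks. In the same step C9-C3 drops to a single bond and C1-C9 rises to a double bond. The nitrogen chain is drawn with two double bonds on both sides of the arrow, N5-N7 and N7-N8, and the formal charges stand on the central and the terminal atom in both structures. Chlorine takes no part in these changes as drawn: it is on C3 in reactant and product alike. The product is an isomer of the reactant, with a new carbon-nitrogen bond at C3 and a terminal double bond at C1. C3 now bears chlorine, hydrogen, C9 and N5, four different groups, and is drawn with a defined configuration; C1 is a methylene end with no nitrogen on it, and N8 is the terminal nitrogen, with the formal negative charge. Counted from the reactant at its lowest located minimum: electronic energies, gas phase, geometries from B3LYP-D3(BJ)/def2-SVP throughout. From B3LYP/def2-SVP to B3LYP-D3(BJ)/def2-SVP this step's barrier goes from 29.4 kcal/mol to 27.1 kcal/mol: by -2.3 kcal/mol. Of its class 54 steps are computed alike: for them that move has a median of -2.7 kcal/mol, and eight of ten lie between -3.1 kcal/mol and -2.2 kcal/mol: this step lies inside that span. What to allow for on a next step of this class computed alike: 0.5 kcal/mol around the barrier at B3LYP/def2-SVP with the class's median added, as in eight of ten or more of these steps. For this step the sum is 26.7 kcal/mol and the barrier at B3LYP-D3(BJ)/def2-SVP 27.1 kcal/mol: 0.4 kcal/mol apart, within the allowance; with nothing added the two barriers lie 2.3 kcal/mol apart; this step is itself among the 54 steps counted.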